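`CNC(=O)/[C:3](=[CH:1]/[CH:7]=[CH2:6])[CH:9]=[CH2:8]`

One new bond has to be made here, C6-C8, and it joins the two methylene ends of the triene `CNC(=O)/[C:3](=[CH:1]/[CH:7]=[CH2:6])[CH:9]=[CH2:8]`. The rest is a reshuffle of the double bonds along the chain. C6-C7 drops to a single bond, C7-C1 rises to a double bond, C1-C3 drops to a single bond, C3-C9 rises to a double bond, and C9-C8 drops to a single bond. No bond is broken outright. The product `CNC(=O)[C:3]1=[CH:9][CH2:8][CH2:6][CH:7]=[CH:1]1` is a six-membered ring with two double bonds, and the methylamide group stays on C3 throughout.

How high is the climb to the saddle point? And from where is that climb counted? A chain like this has several minima to start from, and the question of the zero has to be settled with the very first energy. The convention is as follows: what follows is electronic energy at ωB97M-V/def2-TZVP on geometries from B3LYP-D3(BJ)/def2-SVP in the gas phase wherever nothing else is named, with each barrier counted from the reactant at its lowest located minimum.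

With that zero, the ring closure shows a barrier in electronic energy above the reactant at its lowest located minimum at ωB97M-V/def2-TZVP//B3LYP-D3(BJ)/def2-SVP in the gas phase that comes to 28.2 kcal/mol.

There is a second starting point to look at. Walking back along the path from the saddle point leads to a minimum of its own at the reactant end. Counted from there, the same saddle point has a barrier in electronic energy above the minimum at the reactant end of the path at ωB97M-V/def2-TZVP//B3LYP-D3(BJ)/def2-SVP in the gas phase that comes to 21.8 kcal/mol.

What do other levels of theory make of the same structures? I go back to the zero used at the start. Side by side, keeping the structures of the saddle point and of the minima on both sides as B3LYP-D3(BJ)/def2-SVP gave them, the barrier in electronic energy above the reactant at its lowest located minimum in the gas phase is 25.9 kcal/mol at B3LYP-D3(BJ)/def2-SVP, 26.6 kcal/mol at B3LYP-D3(BJ)/def2-TZVP, 24.5 kcal/mol at PBE0-D3(BJ)/def2-SVP, 27.3 kcal/mol at ωB97X-D/def2-SVP and 28.2 kcal/mol at ωB97M-V/def2-TZVP.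

The shifts are best read against the level that produced the geometries. For a change of basis set alone, set against B3LYP-D3(BJ)/def2-SVP, B3LYP-D3(BJ)/def2-TZVP//B3LYP-D3(BJ)/def2-SVP moves the barrier, counted from the reactant at its lowest located minimum, by 0.7 kcal/mol, which counts as about the same, both in electronic energy in the gas phase. For a change of functional, set against B3LYP-D3(BJ)/def2-SVP, PBE0-D3(BJ)/def2-SVP//B3LYP-D3(BJ)/def2-SVP lowers the barrier, counted from the reactant at its lowest located minimum, by 1.4 kcal/mol, both in electronic energy in the gas phase. For the remaining small-basis functional, set against B3LYP-D3(BJ)/def2-SVP, ωB97X-D/def2-SVP//B3LYP-D3(BJ)/def2-SVP raises the barrier, counted from the reactant at its lowest located minimum, by 1.4 kcal/mol, both in electronic energy in the gas phase.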